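Which bonds have to be made and broken in this reaction, `C/[N:8]=[N+:7](\C)[N-:6]C(=O)C(F)F.CC(=O)[C:1]#[CH:5]>>CC(=O)[C:1]1=[CH:5][N:6](C(=O)C(F)F)[N:7](C)[N:8]1C`?

As drawn, from left to right, this step is a 1,3-dipolar cycloaddition of an azimine to an alkyne.

Two bonds have to be made: N8-C1 and N6-C5. As drawn, no bond has to be broken outright; N8-N7 drops to a single bond, and C1-C5 drops from a triple bond to a double bond.

Now look at each molecule, starting with the azimine, `C/[N:8]=[N+:7](\C)[N-:6]C(=O)C(F)F`. It holds an open chain of three nitrogens, N8, N7 and N6. N8 carries a methyl group and is double-bonded to N7. N7, the middle nitrogen, carries a second methyl group and the formal positive charge. N6 carries the formal negative charge and a difluoroacetyl group: a carbonyl carbon attached to a carbon with two fluorines and one hydrogen.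

The other molecule, `[CH:5]#[C:1]C(C)=O`, is a small alkyne. Its triple bond runs between C1 and C5. C1 carries an acetyl group, and C5 is the terminal carbon, with one hydrogen on it.

The two outer nitrogens are the atoms that reach the alkyne: N8, with its methyl group, meets C1, the carbon with the acetyl group, and N6, with its difluoroacetyl group, meets C5, the carbon with the hydrogen. At the saddle point the reacting atoms form a ring of five atoms.

What is new in `CC(=O)[C:1]1=[CH:5][N:6](C(=O)C(F)F)[N:7](C)[N:8]1C` is a five-membered ring of three nitrogens and two carbons, closed by N8-C1 and N6-C5, with a double bond between C1 and C5 and no formal charges left.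

Gas phase, electronic energies, barriers from the complex of the two partners; the geometries come from B3LYP-D3(BJ)/def2-SVP. The two molecules first bind to a complex that lies 14.5 kcal/mol below them at B3LYP-D3(BJ)/def2-SVP; the saddle point lies above that complex and 1.6 kcal/mol below the separated molecules: hence the barriers here count from the complex. The depth of the complex is no sharp number here: in a double-zeta basis close partners borrow each other's basis functions, and that lowers both the complex and the transition state by a few kcal/mol against the separated molecules. This step's barrier is 12.9 kcal/mol at B3LYP-D3(BJ)/def2-SVP and 16.6 kcal/mol at ωB97M-V/def2-TZVP: it moves by +3.7 kcal/mol. Over 304 steps of the class, computed alike, that change has a median of +3.1 kcal/mol; its middle eight tenths run from +1.9 kcal/mol to +4.6 kcal/mol: this step lies inside that span. In eight of ten or more of these steps the class's median, added to the barrier at B3LYP-D3(BJ)/def2-SVP, gave the barrier at ωB97M-V/def2-TZVP to within 1.5 kcal/mol: on a next step of the class computed alike allow for that much. On this step itself 12.9 kcal/mol with the median added gives 16.0 kcal/mol, 0.6 kcal/mol from the 16.6 kcal/mol at ωB97M-V/def2-TZVP: within that allowance; without the median added the miss is 3.7 kcal/mol; this step is itself among the 304 steps counted.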